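Student: How close can somebody come to the barrier and the transition state of this cycloaddition from the drawn structures alone?

Start with what the forecaster could see. It had the two drawn reactants, the drawn product, the bonds that change, and the method and medium that were asked for. It had no energy, no length and no bond order from the calculation. To fix the names, partner A is `[cH:1]1[cH:2][cH:3]o[cH:8]1`, which bears C1, C2, C3 and C8, and partner B is `O=C1C=CC(=O)[C:5](Br)=[CH:9]1`, which bears C5 and C9. The whole step is `o1[cH:3][cH:2][cH:1][cH:8]1.O=C1C=CC(=O)[CH:9]=[C:5]1Br>>O=C1C=CC(=O)[C@@H:9]2[C@H:8]3O[C@H:3]([CH:2]=[CH:1]3)[C@:5]12Br`. Read off the drawing, C3-C5 forms and C8-C9 forms, so a new six-membered ring closes. C5 bears the bromine. C9 bears a hydrogen and is joined to a carbonyl carbon.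

Now the reasoning. The forecaster thought of partner A as a diene that gives up its cyclic stabilisation on reacting, and it reasoned that this should push the barrier up. The forecaster judged partner B to be a strongly electron-poor dienophile, which should pull the barrier down again. It expected the bromine on C5 to add somewhat to the cost. Weighing these, the forecaster settled on a middling barrier.

For the geometry, the forecaster reasoned that C9 would be the more electrophilic and more accessible end of the double bond. It therefore expected the contact at C9 to be the tighter of the two, and it expected the contact at the bromine-bearing C5 to be the longer one. The forecaster assumed that the reaction would release only a limited amount of energy. From that, and from the partial bonding it pictured, it guessed a transition state that would be central.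

Then comes the calculation, beginning with geometry. The reacting atoms form a ring of six atoms at an endo saddle point, and the optimised structure has C8-C9 measuring 1.93 Å at the transition state. The forecast of 2.15 Å for C8-C9 is 0.22 Å longer than the calculated value. At the carbon that bears the bromine, the same structure shows C3-C5 measuring 2.21 Å. For this distance, the forecast of 2.45 Å for C3-C5 is 0.24 Å longer than the calculated value.

Energies need a convention: energies are given in electronic energy at ωB97M-V/def2-TZVP//B3LYP-D3(BJ)/def2-SVP in the gas phase, unless something else is named, and a barrier is counted from the separated molecules. The climb comes out as a barrier of 16.1 kcal/mol in electronic energy above the separated molecules at ωB97M-V/def2-TZVP//B3LYP-D3(BJ)/def2-SVP in the gas phase. On that number, the blind forecast of 16.0 kcal/mol for the barrier in electronic energy above the separated molecules at ωB97M-V/def2-TZVP//B3LYP-D3(BJ)/def2-SVP in the gas phase lies 0.1 kcal/mol under the calculated value and counts as a hit.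

What remains is how far along the saddle point lies. A word on definitions: the charges are IAO charges and the bond orders are of Wiberg's kind, in the IAO basis, at B3LYP-D3(BJ)/def2-SVP. In these terms, the two forming bonds have made 49% of their change in bond order on average at the transition state. The blind forecast that the transition state would be central holds: the transition state is central.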